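`C/[N+:8]([O-:3])=[N:1]/C(F)(F)F.CO[CH:4]=[CH2:7]`

N8 carries a methyl group and the formally negative oxygen O3, and it is double-bonded to N1, which bears the trifluoromethyl group. In `[CH2:7]=[CH:4]OC`, the methoxy group sits on C4 and C7 is a bare methylene end. N1-C7 forms, O3-C4 forms, N1-N8 drops to a single bond and C7-C4 drops to a single bond. The product is a five-membered ring of O3, N8, N1, C7 and C4.

The forecaster reasoned that the bonding across O3, N8 and N1 would be stabilized and would have to be disrupted. It judged the alkene to be only moderately activated. The trifluoromethyl group was thought to help by lowering the acceptor orbital of the dipole. Trading two pi bonds for two sigma bonds should release energy. The forecaster expected the weak nitrogen-nitrogen and nitrogen-oxygen single bonds of the ring to eat into that gain.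

Now the numbers: energies are given in electronic energy at ωB97M-V/def2-TZVP//B3LYP-D3(BJ)/def2-SVP in the gas phase, unless something else is named, and a barrier is counted from the separated molecules. The climb to the exo saddle point comes out as a 23.3 kcal/mol barrier in electronic energy above the separated molecules at ωB97M-V/def2-TZVP//B3LYP-D3(BJ)/def2-SVP in the gas phase. The blind forecast of 19.0 kcal/mol for the barrier in electronic energy above the separated molecules at ωB97M-V/def2-TZVP//B3LYP-D3(BJ)/def2-SVP in the gas phase was 4.3 kcal/mol too low. Across the whole step, the calculation has a -30.6 kcal/mol reaction energy in electronic energy between the separate, relaxed molecules of the two sides at ωB97M-V/def2-TZVP//B3LYP-D3(BJ)/def2-SVP in the gas phase. The blind forecast of -22.0 kcal/mol for the reaction energy in electronic energy between the separate, relaxed molecules of the two sides at ωB97M-V/def2-TZVP//B3LYP-D3(BJ)/def2-SVP in the gas phase was 8.6 kcal/mol too high.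

Next, the same saddle point in other kinds of energy. With zero-point energy included, the step has a 24.1 kcal/mol barrier in electronic energy with zero-point energy above the separated molecules at ωB97M-V/def2-TZVP//B3LYP-D3(BJ)/def2-SVP in the gas phase. Going from electronic energy to electronic energy with zero-point energy at B3LYP-D3(BJ)/def2-SVP in the gas phase moves the barrier, counted from the separated molecules, by 0.8 kcal/mol, which counts as about the same. Enthalpy comes next, as a 23.5 kcal/mol barrier in enthalpy above the separated molecules at ωB97M-V/def2-TZVP//B3LYP-D3(BJ)/def2-SVP in the gas phase. Going from electronic energy to enthalpy at B3LYP-D3(BJ)/def2-SVP in the gas phase moves the barrier, counted from the separated molecules, by 0.2 kcal/mol, which counts as about the same. Then free energy: the harmonic treatment at one atmosphere yields a 37.1 kcal/mol barrier in free energy (harmonic, 1 atm) above the separated molecules at ωB97M-V/def2-TZVP//B3LYP-D3(BJ)/def2-SVP in the gas phase. Going from electronic energy to free energy (harmonic, 1 atm) at B3LYP-D3(BJ)/def2-SVP in the gas phase raises the barrier, counted from the separated molecules, by 13.9 kcal/mol. Treating the low modes after Grimme yields a 37.5 kcal/mol barrier in free energy (low modes after Grimme, 1 atm) above the separated molecules at ωB97M-V/def2-TZVP//B3LYP-D3(BJ)/def2-SVP in the gas phase. Going from electronic energy to free energy (low modes after Grimme, 1 atm) at B3LYP-D3(BJ)/def2-SVP in the gas phase raises the barrier, counted from the separated molecules, by 14.2 kcal/mol.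

A standard state fixes the concentration at which each species is counted, and for a dissolved species that reference is a molar concentration and not a gas pressure. On that footing, the harmonic treatment comes to a 35.2 kcal/mol barrier in free energy (harmonic, 1 M) above the separated molecules at ωB97M-V/def2-TZVP//B3LYP-D3(BJ)/def2-SVP in the gas phase. Going from electronic energy to free energy (harmonic, 1 M) at B3LYP-D3(BJ)/def2-SVP in the gas phase raises the barrier, counted from the separated molecules, by 12.0 kcal/mol. The Grimme treatment of the low modes comes to a 35.6 kcal/mol barrier in free energy (low modes after Grimme, 1 M) above the separated molecules at ωB97M-V/def2-TZVP//B3LYP-D3(BJ)/def2-SVP in the gas phase. Going from electronic energy to free energy (low modes after Grimme, 1 M) at B3LYP-D3(BJ)/def2-SVP in the gas phase raises the barrier, counted from the separated molecules, by 12.4 kcal/mol.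

Last item for these notes: the level of theory. Keeping the structures of the saddle point and of the minima on both sides as B3LYP-D3(BJ)/def2-SVP gave them, the barrier in electronic energy above the separated molecules in the gas phase is 16.2 kcal/mol at B3LYP-D3(BJ)/def2-SVP, 21.5 kcal/mol at B3LYP-D3(BJ)/def2-TZVP, 16.3 kcal/mol at PBE0-D3(BJ)/def2-SVP, 20.9 kcal/mol at PBE0-D3(BJ)/def2-TZVP and 23.3 kcal/mol at ωB97M-V/def2-TZVP. Set against B3LYP-D3(BJ)/def2-SVP, B3LYP-D3(BJ)/def2-TZVP//B3LYP-D3(BJ)/def2-SVP raises the barrier, counted from the separated molecules, by 5.3 kcal/mol, both in electronic energy in the gas phase. Set against B3LYP-D3(BJ)/def2-SVP, PBE0-D3(BJ)/def2-SVP//B3LYP-D3(BJ)/def2-SVP moves the barrier, counted from the separated molecules, by 0.1 kcal/mol, which counts as about the same, both in electronic energy in the gas phase. Set against B3LYP-D3(BJ)/def2-SVP, PBE0-D3(BJ)/def2-TZVP//B3LYP-D3(BJ)/def2-SVP raises the barrier, counted from the separated molecules, by 4.7 kcal/mol, both in electronic energy in the gas phase.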